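Which bonds change in this step, and how far does its barrier differ between two kinds of calculation on one set of geometries? As drawn in `CC(=O)OC[C:2](=[CH2:4])[CH-:5][N+:8]#[C:3]C>>CC(=O)OC[C:2]1=[CH:5][N:8]=[C:3](C)[CH2:4]1`, C3 carries a methyl group, C2 carries an acetoxymethyl group, C4 is a methylene end and C5 bears one hydrogen. The step drawn here, read from left to right, is a 1,5-electrocyclisation of a C-vinyl nitrile ylide.

The reactant is an open chain with no ring in it. Its reacting atoms run in the order C4, C2, C5, N8, C3: C4 is double-bonded to C2, C2 is single-bonded to C5, C5 is single-bonded to N8, and N8 is triple-bonded to C3. N8 carries no hydrogen and no other substituent: its two neighbours are C5 and C3. The formal charges stand on neighbouring atoms, a negative charge on C5 and a positive charge on N8. The acetoxymethyl group is joined to C2 through its methylene carbon, and none of the bonds within that group changes. The methyl group on C3 likewise stays in place.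

One bond forms: C3-C4, between the two ends of that chain of atoms. C3-N8 drops to a double bond, C2-C4 drops to a single bond, and C5-C2 rises to a double bond. The product `CC(=O)OC[C:2]1=[CH:5][N:8]=[C:3](C)[CH2:4]1` carries no formal charges and has a new five-membered ring, in which C4 is a ring methylene, C3 bears its methyl group, C5 its hydrogen and C2 the acetoxymethyl group.

On geometries from B3LYP-D3(BJ)/def2-SVP throughout: electronic energies in the gas phase, with barriers from the reactant at its lowest located minimum. +0.7 kcal/mol: by so much this step's barrier moves from B3LYP/def2-SVP, 15.4 kcal/mol, to B3LYP-D3(BJ)/def2-SVP, 16.1 kcal/mol. Among the 66 steps of its class computed alike the median move is -0.8 kcal/mol; between -1.5 kcal/mol and -0.2 kcal/mol lie eight of ten: this step lies over the upper end of that span. What to allow for on a next step of this class computed alike: 0.7 kcal/mol around the barrier at B3LYP/def2-SVP with the class's median added, as in eight of ten or more of these steps. For this step the sum did not come within the allowance: 14.6 kcal/mol, 1.5 kcal/mol from its barrier at B3LYP-D3(BJ)/def2-SVP; taken as it is, the barrier at B3LYP/def2-SVP misses that at B3LYP-D3(BJ)/def2-SVP by 0.7 kcal/mol; this step is itself among the 66 steps counted.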